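What sits on the reacting atoms of `C/[N+:9]([O-:8])=[CH:3]/c1ccccc1F.C/[CH:6]=[CH:5]\C=O>>C[N:9]1[O:8][C@@H:5](C=O)[C@@H:6](C)[C@H:3]1c1ccccc1F`? C3 carries a hydrogen and a fluorophenyl ring, and its neighbour N9 carries a methyl group and the formal positive charge. O8 bears the formal negative charge. On the other partner, C6 carries a methyl group and C5 carries the formyl group.

As drawn, from left to right, this step is a 1,3-dipolar cycloaddition of a nitrone to an alkene.

What has to change? C3-C6 forms and O8-C5 forms, so a five-membered ring closes. C3-N9 drops to a single bond, and C6-C5 drops to a single bond.

What could be foreseen from these structures alone? The forecaster reasoned that the aldehyde group would draw electron density from the alkene and lower the barrier against a plain alkene. It thought the methyl group on C6 would resist attack at that carbon and offset part of that gain. The forecaster argued that conjugation of the fluorophenyl ring with the nitrone should steady the reactant and raise the barrier. The forecaster judged that turning two pi bonds into two sigma bonds should be strongly downhill. It expected the lost conjugation and the cost of the new ring to take some of that back.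

How high is the barrier, then? First comes the convention: the setting, unless another is named: electronic energy, ωB97M-V/def2-TZVP//B3LYP-D3(BJ)/def2-SVP, the gas phase, with a barrier measured from the separated molecules. The transition state on this path is exo, with the formyl group s-cis to the C6-C5 double bond and the reacting atoms in a ring of five. For it the calculation finds a 14.9 kcal/mol barrier at ωB97M-V/def2-TZVP//B3LYP-D3(BJ)/def2-SVP in the gas phase, in electronic energy, above the separated molecules. The blind forecast of 14.0 kcal/mol for the barrier in electronic energy above the separated molecules at ωB97M-V/def2-TZVP//B3LYP-D3(BJ)/def2-SVP in the gas phase came out 0.9 kcal/mol too low, which counts as a hit.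

Is a bare electronic energy enough? With zero-point energy the figure is a 16.3 kcal/mol barrier at ωB97M-V/def2-TZVP//B3LYP-D3(BJ)/def2-SVP in the gas phase, in electronic energy with zero-point energy, above the separated molecules. Enthalpy brings a 15.6 kcal/mol barrier at ωB97M-V/def2-TZVP//B3LYP-D3(BJ)/def2-SVP in the gas phase, in enthalpy, above the separated molecules.

The free energy of activation is the free-energy difference between the transition state and the starting molecules, the quantity that enters a rate. Its harmonic form comes to a 30.3 kcal/mol barrier at ωB97M-V/def2-TZVP//B3LYP-D3(BJ)/def2-SVP in the gas phase, in free energy (harmonic, 1 atm), above the separated molecules. Another handling of the low modes gives a 30.8 kcal/mol barrier at ωB97M-V/def2-TZVP//B3LYP-D3(BJ)/def2-SVP in the gas phase, in free energy (low modes after Grimme, 1 atm), above the separated molecules.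

Which standard state is meant? The other choice brings a 28.4 kcal/mol barrier at ωB97M-V/def2-TZVP//B3LYP-D3(BJ)/def2-SVP in the gas phase, in free energy (harmonic, 1 M), above the separated molecules. With the low-mode handling, it stands at a 28.9 kcal/mol barrier at ωB97M-V/def2-TZVP//B3LYP-D3(BJ)/def2-SVP in the gas phase, in free energy (low modes after Grimme, 1 M), above the separated molecules.

From where should the count start? The two partners can also begin as a complex. Counting from there, the calculation has a 22.0 kcal/mol barrier at ωB97M-V/def2-TZVP//B3LYP-D3(BJ)/def2-SVP in the gas phase, in electronic energy, above the complex of the two partners. The same zero carries a 25.5 kcal/mol barrier at ωB97M-V/def2-TZVP//B3LYP-D3(BJ)/def2-SVP in the gas phase, in free energy (harmonic, 1 M), above the complex of the two partners.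

How far apart do the two zeros lie?

Counted from the complex of the two partners the barrier in electronic energy at B3LYP-D3(BJ)/def2-SVP in the gas phase is 9.2 kcal/mol higher than counted from the separated molecules. One caution: in a basis of this size each partner borrows the other's basis functions once the two are close, which lowers the complex and the transition state by a few kcal/mol against the separated molecules (basis-set superposition).

Where does the step lead?

The step has a reaction energy of -20.8 kcal/mol at ωB97M-V/def2-TZVP//B3LYP-D3(BJ)/def2-SVP in the gas phase, in electronic energy, between the minima at the two ends of the path. It also has a reaction energy of -29.7 kcal/mol at ωB97M-V/def2-TZVP//B3LYP-D3(BJ)/def2-SVP in the gas phase, in electronic energy, between the separate, relaxed molecules of the two sides. The geometry level gives a reaction energy of -10.7 kcal/mol at B3LYP-D3(BJ)/def2-SVP in the gas phase, in electronic energy, between the minima at the two ends of the path. On the reaction energy, the blind forecast of -22.0 kcal/mol for the reaction energy in electronic energy between the separate, relaxed molecules of the two sides at ωB97M-V/def2-TZVP//B3LYP-D3(BJ)/def2-SVP in the gas phase came out 7.7 kcal/mol too high.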